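`[H]/N=[C:7](/N)[CH2:2][CH2:9][NH2:3]`

Four atoms make up the ring in which everything happens at the saddle point: C7, C2, C9 and N3. What has to be known about them? The starting molecule is `[H]/N=[C:7](/N)[CH2:2][CH2:9][NH2:3]`, a chain in which the amidine carbon C7 carries the methylene C2, C2 carries the methylene C9, and C9 carries the amino nitrogen N3. The products are `[CH2:2]=[CH2:9]` and `N=[C:7](N)[NH2:3]`. Reading one side against the other, C7-N3 forms, C2-C7 breaks and C9-N3 breaks, while C2-C9 rises to a double bond. The amino group thus changes its partner from C9 to C7, and the two methylene carbons leave as a molecule of their own.

How high does such a four-membered saddle point lie, and how much does the answer depend on the level that is asked? A convention is needed before any energy can be read: energies are given in electronic energy at B3LYP-D3(BJ)/def2-SVP in the gas phase, unless something else is named, and a barrier is counted from the minimum at the reactant end of the path. The saddle point and the minima on both sides were optimised at B3LYP-D3(BJ)/def2-SVP, and the other levels are single points on those structures.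

What does each change of level do to the barrier? Start with the same functional name and basis set, minus the added term: going from B3LYP-D3(BJ)/def2-SVP to B3LYP/def2-SVP//B3LYP-D3(BJ)/def2-SVP, in electronic energy in the gas phase, raises the barrier, counted from the minimum at the reactant end of the path, by 1.2 kcal/mol. Next comes a different functional with a different basis set: going from B3LYP-D3(BJ)/def2-SVP to M06-2X/def2-TZVP//B3LYP-D3(BJ)/def2-SVP, in electronic energy in the gas phase, raises the barrier, counted from the minimum at the reactant end of the path, by 2.8 kcal/mol. For the remaining level the computed result is that going from B3LYP-D3(BJ)/def2-SVP to ωB97M-V/def2-TZVP//B3LYP-D3(BJ)/def2-SVP, in electronic energy in the gas phase, raises the barrier, counted from the minimum at the reactant end of the path, by 2.7 kcal/mol.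

Which absolute numbers stand behind these shifts? Taken in the same order of levels, the barrier in electronic energy above the minimum at the reactant end of the path in the gas phase, always with the saddle point and the minima on both sides as optimised at B3LYP-D3(BJ)/def2-SVP, comes to 76.1 kcal/mol at B3LYP-D3(BJ)/def2-SVP, 77.3 kcal/mol at B3LYP/def2-SVP, 78.9 kcal/mol at M06-2X/def2-TZVP and 78.8 kcal/mol at ωB97M-V/def2-TZVP.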